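The bonds to make and break stand in the step we write on the board, `COC(=O)O[C:7]1=[CH:9][CH:8]=[CH:2][C@:3]1(C)[C:4](=O)OC>>COC(=O)O[C@@:7]1([C:4](=O)OC)[CH:9]=[CH:8][CH:2]=[C:3]1C`. C4-C7 forms. C4-C3 breaks. C4 is the carbon of the ester group, and it starts on C3, the ring carbon that also carries the methyl group. C3 and C7 are neighbours in the five-membered ring, and C7 carries the oxygen of the carbonate group. The ring's double bonds have to shift as well: C3-C2 rises to a double bond, C9-C8 rises to a double bond, C7-C9 drops to a single bond and C8-C2 drops to a single bond.

The step drawn here, read from left to right, is a [1,5]-sigmatropic shift of an acyl group around a cyclopentadiene ring.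

We have one set of structures to work with: the saddle point and the minima on both sides were optimised at B3LYP-D3(BJ)/def2-SVP, and M06-2X/6-31G(d) and ωB97X-D/6-311+G(d,p) are single points on those structures. What barrier does each level give for the passage of the ester group from C3 to C7? What reaction energy? And how far does each single point stand from the level of the geometry?

The level is B3LYP-D3(BJ)/def2-SVP in the gas phase and the energies are given in electronic energy, unless something else is named; a barrier is counted from the reactant at its lowest located minimum. The step faces a 30.2 kcal/mol barrier in electronic energy above the reactant at its lowest located minimum at B3LYP-D3(BJ)/def2-SVP in the gas phase. A single point on the same structures brings a 31.0 kcal/mol barrier in electronic energy above the reactant at its lowest located minimum at M06-2X/6-31G(d)//B3LYP-D3(BJ)/def2-SVP in the gas phase. The other single point returns a 33.4 kcal/mol barrier in electronic energy above the reactant at its lowest located minimum at ωB97X-D/6-311+G(d,p)//B3LYP-D3(BJ)/def2-SVP in the gas phase.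

Now the two sides of the step, with the ester group on C3 at the left and on C7 at the right. Between them the calculation has a reaction energy in electronic energy between the separate, relaxed molecules of the two sides at B3LYP-D3(BJ)/def2-SVP in the gas phase that comes to 0.2 kcal/mol. The next level brings a reaction energy in electronic energy between the separate, relaxed molecules of the two sides at M06-2X/6-31G(d)//B3LYP-D3(BJ)/def2-SVP in the gas phase that comes to 0.1 kcal/mol. The remaining one returns a reaction energy in electronic energy between the separate, relaxed molecules of the two sides at ωB97X-D/6-311+G(d,p)//B3LYP-D3(BJ)/def2-SVP in the gas phase that comes to 0.7 kcal/mol.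

With those barriers on the board, we set each single point beside the level of the geometry, in the order we took them. Starting with the single point we took first, in electronic energy in the gas phase, the change from B3LYP-D3(BJ)/def2-SVP to M06-2X/6-31G(d)//B3LYP-D3(BJ)/def2-SVP moves the barrier, counted from the reactant at its lowest located minimum, by 0.8 kcal/mol, which counts as about the same. Then for the other one, in electronic energy in the gas phase, the change from B3LYP-D3(BJ)/def2-SVP to ωB97X-D/6-311+G(d,p)//B3LYP-D3(BJ)/def2-SVP raises the barrier, counted from the reactant at its lowest located minimum, by 3.2 kcal/mol.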